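`CC[N:6]1[C@H](CO)[CH2:1]1`

An ethyl group sits on the nitrogen N6, and next to the reacting carbon C1 stands a ring carbon that carries a hydroxymethyl group, in the reaction `CC[N:6]1[C@H](CO)[CH2:1]1>>CC[NH+:6]1[C@H](CO)[CH-:1]1`. What changes in this step is this: a hydrogen-nitrogen bond forms and a carbon-hydrogen bond breaks; the class of this step holds steps that start from one molecule, taken from two public data sets and computed anew, that share one pattern of such changes with it. Of a structure only the changing bonds, and which of them have an atom in common, decide on membership; 9 non-hydrogen atoms is the largest member's size.

The reactant `CC[N:6]1[CH2:1][C@H]1CO` is an aziridine, a three-membered ring of N6, C1 and a third atom, a carbon. N6 is a tertiary amine nitrogen, with three single bonds: one to the methylene carbon of the ethyl group and one to each ring carbon. C1 is a ring methylene, bonded to N6, to the neighbouring ring carbon and to two hydrogens, of which H1 is one. That neighbouring ring carbon is a stereocentre and bears one hydrogen besides its hydroxymethyl group. The reacting atoms N6 and C1 are directly bonded to each other, and H1 is transferred between these two ring neighbours: C1-H1 breaks and N6-H1 forms in the same step. In the product `CC[NH+:6]1[CH-:1][C@H]1CO`, N6 bears the new hydrogen and a formal positive charge, and C1 bears a single hydrogen and a formal negative charge.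

Electronic energies in the gas phase, barriers from the minimum at the reactant end of the path; both levels on geometries from B3LYP-D3(BJ)/def2-SVP. The barrier of this step: 72.2 kcal/mol at B3LYP-D3(BJ)/def2-SVP; 70.4 kcal/mol at ωB97M-V/def2-TZVP; the move, -1.8 kcal/mol. Its class, 223 steps computed alike, has a median of -0.8 kcal/mol for that change, with eight of ten from -2.2 kcal/mol to +1.9 kcal/mol: this step lies inside that span. Here the allowance outweighs the class's median move, -0.8 kcal/mol; for a next step of this class computed alike, add the class's median to its barrier at B3LYP-D3(BJ)/def2-SVP and allow 2.7 kcal/mol either way for the barrier at ωB97M-V/def2-TZVP: the sum lay that near in eight of ten or more of the steps counted. Taken as it is, this step's barrier at B3LYP-D3(BJ)/def2-SVP misses the one at ωB97M-V/def2-TZVP by 1.8 kcal/mol; once the median is added the distance is 1.0 kcal/mol (the sum: 71.4 kcal/mol): within the allowance. This step is one of the 223 steps counted.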